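`CC(=O)/[CH:8]=[CH:1]/[CH:7]=[CH2:5].Clc1ccccc1[CH:2]=[O:6]`

One group changes, and only one: the acetyl group on C8 of the diene becomes a hydrogen. I write the acetyl reaction down: `CC(=O)/[CH:8]=[CH:1]/[CH:7]=[CH2:5].Clc1ccccc1[CH:2]=[O:6]>>CC(=O)[C@@H:8]1[CH:1]=[CH:7][CH2:5][O:6][C@@H:2]1c1ccccc1Cl`. Then the hydrogen reaction: `[CH2:8]=[CH:1][CH:7]=[CH2:5].Clc1ccccc1[CH:2]=[O:6]>>Clc1ccccc1[C@H:2]1[CH2:8][CH:1]=[CH:7][CH2:5][O:6]1`. The aldehyde partner is the same in both, `[O:6]=[CH:2]c1ccccc1Cl`. I read the bonds off the drawings. C8-C2 forms and C5-O6 forms, so a ring of six atoms closes, with C2 and O6 from the aldehyde and C8, C1, C7 and C5 from the diene. C2-O6, C8-C1 and C5-C7 each drop to a single bond. C1-C7 rises to a double bond.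

Now the place of the group. It sits directly on C8, an atom that gains a bond. C5 lies at the other end of the diene, three bonds away from C8. I have three questions. What happens to the barrier? What happens at C8-C2, the bond at the changed atom? What happens at C5-O6?

I start with the barrier. I fix my terms: unless something else is named, an energy here is an electronic energy at ωB97M-V/def2-TZVP on geometries from B3LYP-D3(BJ)/def2-SVP in the gas phase and a barrier is counted from the separated molecules. With that settled, I compare the pair: from the hydrogen member to the acetyl member the barrier in electronic energy above the separated molecules at ωB97M-V/def2-TZVP//B3LYP-D3(BJ)/def2-SVP in the gas phase goes down by 1.1 kcal/mol, from 23.3 kcal/mol to 22.2 kcal/mol.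

Now the transition states. I take the bond at the changed atom and measure it in both optimised structures: C8-C2 at the transition state of the hydrogen member, 2.09 Å, is shorter than that bond at the transition state of the acetyl member, 2.26 Å. Distance is one measure. I want bond order too, and I define it: bond orders are Wiberg bond orders in the IAO basis, at B3LYP-D3(BJ)/def2-SVP. For the same bond, the share of its change in bond order that C8-C2 has made at the transition state of the acetyl member, 37%, is smaller than that at the transition state of the hydrogen member, 45%.

I move to the other end of the diene. C5-O6 at the transition state of the acetyl member, 1.82 Å, is shorter than that bond at the transition state of the hydrogen member, 1.96 Å. On bond order, the share of its change in bond order that C5-O6 has made at the transition state of the acetyl member, 53%, is larger than that at the transition state of the hydrogen member, 42%.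

Which new bond has come further in the hydrogen member? C8-C2 and C5-O6 are about equally far along at the transition state of the hydrogen member. Where do the saddle points lie along the path? The transition state is central in both members.

Now I go to the end of the step, the closed ring. The reaction energy in electronic energy between the separate, relaxed molecules of the two sides at ωB97M-V/def2-TZVP//B3LYP-D3(BJ)/def2-SVP in the gas phase for the acetyl member, -22.7 kcal/mol, is higher than that for the hydrogen member, -26.5 kcal/mol. I also look back at the barriers from the geometry calculation: the barrier in electronic energy above the separated molecules at B3LYP-D3(BJ)/def2-SVP in the gas phase for the hydrogen member, 18.1 kcal/mol, is higher than that for the acetyl member, 16.3 kcal/mol.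

And the C8-C2 distance beside the barrier, in this pair?

In this pair the lower barrier in electronic energy above the separated molecules at ωB97M-V/def2-TZVP//B3LYP-D3(BJ)/def2-SVP in the gas phase goes with the longer C8-C2 distance at the transition state.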